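Here is the molecule you will follow: `C[CH2:11][c:7]1n[n:6][c:8]([CH:13]2CCN(c3ccccc3)C[CH2:9]2)[n:3]1-[c:4]1[c:2]([F:1])ccc[cH:10]1`. A neural network potential named OrbMol v2 provided the structures and energies. Start at the far end of the drawing, on the phenyl ring that hangs from the piperidine nitrogen. Walk across the piperidine ring, through the methylene C9, and you reach C13, the ring carbon that carries H13. Step from C13 onto C8, a carbon of the triazole ring. The next step along that ring brings you to N3, which sits between C8 and C7, and C7 holds an ethyl group. Now stop, for you have arrived at the moving part: the bond N3-C4, which joins the triazole ring to a fluorophenyl ring.

What happens at this bond? No bond forms or breaks: this is a rotation about the bond that joins two aromatic rings, through the flat form. And what stands guard on either side of it? Around N3-C4, C7 bears a methylene carbon, C8 bears a branched alkyl carbon, C2 bears a fluorine and C10 bears a hydrogen. Which way do the rings pass? Going through the plane brings C7 past C10 and C8 past C2. A second flat form, C7 beside C2, was left out.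

The drawing leaves you some questions. How far do the rings turn, and how tight do the contacts get? Does the angle at C4 open? Does the piperidine ring sit still while all this goes on? And what does the passage cost?

Take the shape first. At the top the twist of one ring against the other comes to 1°; it is about 70° at the outset and about 80° at the finish. The dihedral angle C7-N3-C4-C2 is -178° at the top. At the top, where C7 meets C10, H11···H10 is down to 1.77 Å, and where C8 passes C2, H13···F1 closes to 2.02 Å at the top. The angle N3-C4-C2 runs from 120° at the outset to 127° at the top and to 120° at the finish. A turn about C8-C13 comes with the motion: the torsion N6-C8-C13-C9 is 98° at the top.

Now turn to the cost. Barriers start from the starting form, as gas-phase electronic energy, unless noted. The passage demands a climb of 21.8 kcal/mol in electronic energy to the saddle point, and beside it you can write 23.6 kcal/mol as the free energy of activation at 298 K (Grimme's treatment of low modes). The path started from one initial conformer. And where does the molecule end up? End minus start is 0.2 kcal/mol in electronic energy, too little to call one the lower. The free energy of the step at 298 K comes to -0.1 kcal/mol. The potential approximates ωB97M-V/def2-TZVPD.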